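Which end of `[CH2-][N+]#CC` bonds to which end of `C#Cc1cccnc1`, and how do the two possible pairings compare?

Let us begin with what the drawings tell us, and look only at the atoms that will react. In `C[C:9]#[N+:1][CH2-:8]` a short chain of three heavy atoms does the work. C8 stands at one end, bears two hydrogens and carries the formal negative charge. N1 stands in the middle, carries the formal positive charge and is triply bonded to C9. C9 stands at the other end and bears a methyl group. In `c1cncc([C:3]#[CH:6])c1` the reacting atoms are the two carbons of the triple bond. C3 bears the pyridine ring, and C6 bears a single hydrogen.

Now sketch the fork yourself. The ends C8 and C9 each need one alkyne carbon, and there are exactly two ways to pair them. On the path called substituted carbon at substituted carbon, C9 forms a bond to C3 and C8 forms a bond to C6: `C[C:9]#[N+:1][CH2-:8].c1cncc([C:3]#[CH:6])c1>>C[C:9]1=[N:1][CH2:8][CH:6]=[C:3]1c1cccnc1`. On the path called substituted carbon at unsubstituted carbon, C9 forms a bond to C6 and C8 forms a bond to C3: `C[C:9]#[N+:1][CH2-:8].c1cncc([C:3]#[CH:6])c1>>C[C:9]1=[N:1][CH2:8][C:3](c2cccnc2)=[CH:6]1`. The two products, `CC1=NCC=C1c1cccnc1` and `CC1=NCC(c2cccnc2)=C1`, are each drawn with a new five-membered ring that holds one nitrogen. They differ in where the pyridine ring stands on that ring.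

Before any calculation, what might one reason from these structures? The forecaster reasoned that the ylide would react through its highest occupied orbital, with the density concentrated on C8, a placement that is probably mistaken, since in a simple nitrile ylide that orbital is usually largest on the nitrile carbon, here C9. From that premise the forecaster reasoned that C8 would reach out first and lead the bond formation. The forecaster thought that the pyridine ring would withdraw electrons from the triple bond and push the lowest empty orbital toward C6. The best orbital match should then pair C8 with C6 and C9 with C3. The opposite pairing would force C8 onto C3 beside the pyridine ring and leave C9, taken to be weakly participating on the same probably mistaken premise, to bond to C6. The forecaster judged that the methyl group on C9 meeting the ring on C3 would cost less than that electronic mismatch. The forecaster expected that the substituted carbon at substituted carbon path would have the lower barrier.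

The level is ωB97M-V/def2-TZVP//B3LYP-D3(BJ)/def2-SVP in the gas phase, the energies are given in electronic energy and a barrier is counted from the separated molecules, unless something else is named. As for the two barriers, the blind forecast that the substituted carbon at substituted carbon path would have the lower barrier does not hold: the barrier in electronic energy above the separated molecules at ωB97M-V/def2-TZVP//B3LYP-D3(BJ)/def2-SVP in the gas phase on the substituted carbon at substituted carbon path, 6.6 kcal/mol, and that on the substituted carbon at unsubstituted carbon path, 7.4 kcal/mol, are about the same.

Now we follow each path to its transition state and measure the two forming bonds. C8-C6 at the transition state of the substituted carbon at substituted carbon path, 2.46 Å, is shorter than C9-C3, 2.51 Å. On the rival path, C9-C6 at the transition state of the substituted carbon at unsubstituted carbon path, 2.34 Å, is shorter than C8-C3, 2.68 Å. By these distances, the guess that C8 would lead the bond formation does not hold on this path.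

Distances alone give only part of the picture, and bond orders give the rest. Bond orders are Wiberg bond orders in the IAO basis, at B3LYP-D3(BJ)/def2-SVP. How far has each path come at its saddle point? The transition state is early in both paths, and the two paths are about the same in the mean share of their change in bond order that the two forming bonds have made and the synchronicity, all at the transition state.

Let us return to your question and set the two barriers side by side. The barrier in electronic energy above the separated molecules at ωB97M-V/def2-TZVP//B3LYP-D3(BJ)/def2-SVP in the gas phase of the substituted carbon at unsubstituted carbon path and that of the substituted carbon at substituted carbon path lie 0.8 kcal/mol apart, which counts as about the same. The substituted carbon at substituted carbon path and the substituted carbon at unsubstituted carbon path lie too close to name a winner.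

You may also ask about the two products drawn above. For that pair, the reaction energy in electronic energy between the separate, relaxed molecules of the two sides at ωB97M-V/def2-TZVP//B3LYP-D3(BJ)/def2-SVP in the gas phase on the substituted carbon at substituted carbon path, -96.3 kcal/mol, is higher than that on the substituted carbon at unsubstituted carbon path, -97.6 kcal/mol.

Finally, look at the barriers once more, at the level used for the geometries: the barrier in electronic energy above the separated molecules at B3LYP-D3(BJ)/def2-SVP in the gas phase on the substituted carbon at substituted carbon path, 3.5 kcal/mol, and that on the substituted carbon at unsubstituted carbon path, 3.7 kcal/mol, are about the same.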